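`C/[N+:1]([CH2-:4])=[CH:8]/[C:2](C)=O.FC(F)(F)[CH:3]=[CH2:7]`

When the trifluoromethyl group on C3 is replaced by a nitro group, what happens to the barrier, and what happens to the way the two new bonds are made? The trifluoromethyl member is drawn as `C/[N+:1]([CH2-:4])=[CH:8]/[C:2](C)=O.FC(F)(F)[CH:3]=[CH2:7]>>C[N:1]1[CH2:4][C@H:3](C(F)(F)F)[CH2:7][C@H:8]1[C:2](C)=O`. The nitro member is drawn as `CC(=O)/[CH:8]=[N+:1](/C)[CH2-:4].O=[N+]([O-])[CH:3]=[CH2:7]>>CC(=O)[C@@H:8]1[N:1](C)[CH2:4][C@@H:3]([N+](=O)[O-])[CH2:7]1`. Each product holds a five-membered ring with one nitrogen in it.

The two alkenes differ in one group, and that group stands on C3. C3 is itself a reacting atom: the new bond C4-C3 ends on it, and its neighbour C7 receives the new bond C8-C7. The double bonds C7-C3 and N1-C8 drop to single bonds in both members. Three things have to be known. How high is each barrier? Does the group on C3 touch C4-C3 alone, or C8-C7 as well? How evenly do the two new bonds grow?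

A careful reader wants the energy before any talk of bonds. What follows is electronic energy at ωB97M-V/def2-TZVP on geometries from B3LYP-D3(BJ)/def2-SVP in the gas phase wherever nothing else is named, with each barrier counted from the separated molecules. For the barrier itself, going from the nitro member to the trifluoromethyl member raises the barrier in electronic energy above the separated molecules at ωB97M-V/def2-TZVP//B3LYP-D3(BJ)/def2-SVP in the gas phase by 5.1 kcal/mol, from -5.0 kcal/mol to 0.1 kcal/mol.

An energy describes no bond, and the saddle points have to be inspected one bond at a time. How long, then, is C4-C3 at each transition state? C4-C3 at the transition state of the nitro member, 2.45 Å, is longer than that bond at the transition state of the trifluoromethyl member, 2.32 Å. And C8-C7, which ends on the neighbour of C3? C8-C7 at the transition state of the nitro member, 2.24 Å, is shorter than that bond at the transition state of the trifluoromethyl member, 2.41 Å. Within each member, how do the two distances stand to each other? C4-C3 at the transition state of the trifluoromethyl member, 2.32 Å, is shorter than C8-C7, 2.41 Å, and C4-C3 at the transition state of the nitro member, 2.45 Å, is longer than C8-C7, 2.24 Å.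

Distances are one measure, and a second one needs a definition: bond orders are Wiberg bond orders in the IAO basis, at B3LYP-D3(BJ)/def2-SVP. How far have the two new bonds come? The mean share of their change in bond order that the two forming bonds have made at the transition state of the nitro member, 25%, and that at the transition state of the trifluoromethyl member, 28%, are about the same. Within the trifluoromethyl member, which of the two has come further? At the transition state of the trifluoromethyl member, C4-C3 and C8-C7 are about equally far along. How evenly do the bonds change in each member? The synchronicity at the transition state of the nitro member, 0.77, is smaller than that at the transition state of the trifluoromethyl member, 0.94. Where on the path do the saddle points stand? The transition state is early in both members.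

Where does the step end? The reaction energy in electronic energy between the separate, relaxed molecules of the two sides at ωB97M-V/def2-TZVP//B3LYP-D3(BJ)/def2-SVP in the gas phase for the nitro member, -58.9 kcal/mol, and that for the trifluoromethyl member, -59.1 kcal/mol, are about the same. One check concerns how far the gap between the barriers hangs on the method: the barrier in electronic energy above the separated molecules at B3LYP-D3(BJ)/def2-SVP in the gas phase for the trifluoromethyl member, -4.4 kcal/mol, is higher than that for the nitro member, -9.5 kcal/mol.

Does the barrier go along with the C4-C3 distance at the transition state?

In this pair the lower barrier in electronic energy above the separated molecules at ωB97M-V/def2-TZVP//B3LYP-D3(BJ)/def2-SVP in the gas phase goes with the longer C4-C3 distance at the transition state.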